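`C[C:7](C)=[C:3](N)[N:8]=[C:9](N)N`

The question is what the group on C3 does to the ring closure of the amino member `C[C:7](C)=[C:3](N)[N:8]=[C:9](N)N` and the methyl member `C[C:7](C)=[C:3](C)[N:8]=[C:9](N)N`. Both structures carry two methyl groups on C7 and two amino groups on C9. The only difference is the group on C3: an amino group in one member, a methyl group in the other. In both members C9-C7 forms and a four-membered ring closes. C3-C7 drops to a single bond, C3-N8 rises to a double bond and C9-N8 drops to a single bond. C3 itself neither gains nor loses a bond as drawn. Its two bonds in the chain change order, and it stands next to C7, one end of the new bond.

The forecaster reasoned that C9 would be the electrophilic end of the closure and C7 the nucleophilic end. The forecaster expected an amino group on C3 to push electron density onto C7 and to ease the formation of C9-C7. It reasoned that this group would end up conjugated with the new C3-N8 double bond and that some of the benefit would be felt at the transition state. The forecaster expected a methyl group to give only weak help on both counts. The forecaster concluded that the amino member would have the clearly lower barrier. The forecaster thought that the gain would be limited by the short chain and the partial charge separation at the transition state.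

The level is ωB97M-V/def2-TZVP//B3LYP-D3(BJ)/def2-SVP in the gas phase and the energies are given in electronic energy, unless something else is named; a barrier is counted from the minimum at the reactant end of the path. The blind forecast that the amino member would have the lower barrier holds: the barrier in electronic energy above the minimum at the reactant end of the path at ωB97M-V/def2-TZVP//B3LYP-D3(BJ)/def2-SVP in the gas phase for the methyl member, 48.1 kcal/mol, is higher than that for the amino member, 41.4 kcal/mol. On the size of the gap, the blind forecast of 3.0 kcal/mol for the gap by which the amino member would lie below the other, both barriers taken in electronic energy above the minimum at the reactant end of the path at ωB97M-V/def2-TZVP//B3LYP-D3(BJ)/def2-SVP in the gas phase, came out 3.7 kcal/mol too small. From the methyl group to the amino group on C3, the barrier in electronic energy above the minimum at the reactant end of the path at ωB97M-V/def2-TZVP//B3LYP-D3(BJ)/def2-SVP in the gas phase of the amino member lies 6.7 kcal/mol below that of the methyl member.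

Now the two transition states. For these, bond orders are Wiberg bond orders in the IAO basis and charges are IAO charges, at B3LYP-D3(BJ)/def2-SVP. The group that was changed stands on C3, and C3 is bonded to C7. The atom to ask about next is C7. At the saddle points, the charge on C7 at the transition state of the amino member, -0.16 e, is more negative than that at the transition state of the methyl member, -0.13 e. The other end of the new bond is C9, and the bond to ask about now is C9-C7. The two members are about the same in the share of its change in bond order that C9-C7 has made and the charge on C9, all at the transition state. As for the place of the saddle point along the path, the transition state is central in both members.

The step ends at the four-membered rings `CC1(C)C(N)=NC1(N)N` and `CC1=NC(N)(N)C1(C)C`. The reaction energy in electronic energy between the minima at the two ends of the path at ωB97M-V/def2-TZVP//B3LYP-D3(BJ)/def2-SVP in the gas phase for the amino member, 10.8 kcal/mol, is lower than that for the methyl member, 15.0 kcal/mol.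

One further comparison uses the level of the geometries. There the calculation gives a barrier of 40.8 kcal/mol in electronic energy above the minimum at the reactant end of the path at B3LYP-D3(BJ)/def2-SVP in the gas phase for the amino member. Beside it stands a barrier of 48.2 kcal/mol in electronic energy above the minimum at the reactant end of the path at B3LYP-D3(BJ)/def2-SVP in the gas phase for the methyl member.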